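Look at the structures and start with the groups on the reacting atoms: `CC(C)(C)/[CH:3]=[CH:1]/[CH2:8][O:6][C:7](C(Cl)(Cl)Cl)=[NH:9]>>CC(C)(C)[C@H:3]([CH:1]=[CH2:8])[NH:9][C:7](C(Cl)(Cl)Cl)=[O:6]`. The step drawn here, read from left to right, is a [3,3]-sigmatropic rearrangement of an allylic imidate to an amide (the Overman type).

What do you see on the left? C3 carries a tert-butyl group and one hydrogen, and it is doubly bonded to C1. C1 carries one hydrogen and is joined to C8, a methylene carbon. C8 is bonded to O6, and O6 to C7. C7 bears a trichloromethyl group and is doubly bonded to N9, which carries one hydrogen. The double bond C1-C3 is drawn E, with the tert-butyl group and C8 on opposite sides. Count along the chain from C3 to N9 and you pass six atoms: C3, C1, C8, O6, C7, N9. The two ends of that chain are the atoms that meet.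

Which bonds must change? Read the two sides against each other. N9-C3 forms and O6-C8 breaks: one new sigma bond, one lost. Four further bonds change between single and double. C7-O6 rises to a double bond, and N9-C7 drops to a single bond. C8-C1 rises to a double bond, and C1-C3 drops to a single bond. At the saddle point, the reacting atoms form a ring of six atoms, a chair.

And what is new on the right? C3 now bears N9 and is drawn as a stereocentre. C1 and C8 make a terminal vinyl group, with C8 a methylene end. C7 is now a carbonyl carbon, and N9 is an amide nitrogen that keeps its one hydrogen.

Counted from the reactant at its lowest located minimum: electronic energies, gas phase, geometries from B3LYP-D3(BJ)/def2-SVP throughout. This step's barrier reads 28.3 kcal/mol at B3LYP-D3(BJ)/def2-SVP and 33.5 kcal/mol at ωB97M-V/def2-TZVP, a move by +5.2 kcal/mol. Eight of ten of the 85 steps of its class computed alike show a move between +4.3 kcal/mol and +6.4 kcal/mol, with a median of +5.4 kcal/mol: this step lies inside that span. Add the class's median to a barrier at B3LYP-D3(BJ)/def2-SVP: in eight of ten or more of these steps the sum lay within 1.1 kcal/mol of the barrier at ωB97M-V/def2-TZVP; on a next step of the class allow for as much. This step's own sum, 33.7 kcal/mol, misses its barrier at ωB97M-V/def2-TZVP by 0.2 kcal/mol: within the allowance; with nothing added the two barriers lie 5.2 kcal/mol apart; this step is itself among the 85 steps counted.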